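`C[c:3]1[n:5][n:2][n:1](-c2ccc(F)cc2)[n:9]1`

A methyl group sits on C3. A para-fluorophenyl group sits on N1. The ring has five atoms, in the order C3, N5, N2, N1, N9. I write the step out: `C[c:3]1[n:5][n:2][n:1](-c2ccc(F)cc2)[n:9]1>>C[C:3]#[N+:9][N-:1]c1ccc(F)cc1.[N:5]#[N:2]`. C3-N5 breaks. N1-N2 breaks. The N5 and N2 pair leaves as dinitrogen, and C3, N9 and N1 stay joined in one chain.

The step drawn here, read from left to right, is a loss of dinitrogen from a 2,5-disubstituted tetrazole to a nitrile imine.

What height should I picture for this? The forecaster reasoned that both ring bonds would have to stretch far before the new triple bond of dinitrogen paid anything back. The forecaster expected the loss of the ring to be felt early and the gain to be felt late. The forecaster expected the barrier to come from that mismatch. For the overall energy, the forecaster reasoned that the cost of the nitrile imine and of the lost ring should outweigh the dinitrogen bond. The forecaster expected an uphill step in electronic energy.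

Now I need a convention. The level is ωB97M-V/def2-TZVP//B3LYP-D3(BJ)/def2-SVP in the gas phase and the energies are given in electronic energy, unless something else is named; a barrier is counted from the reactant at its lowest located minimum.

I begin with the saddle point in electronic energy, where the calculation has a barrier of 46.8 kcal/mol in electronic energy above the reactant at its lowest located minimum at ωB97M-V/def2-TZVP//B3LYP-D3(BJ)/def2-SVP in the gas phase. The blind forecast of 42.0 kcal/mol for the barrier in electronic energy above the reactant at its lowest located minimum at ωB97M-V/def2-TZVP//B3LYP-D3(BJ)/def2-SVP in the gas phase was 4.8 kcal/mol too low.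

I take the kinds of energy one at a time. Zero-point energy comes next, and the step shows a barrier of 43.3 kcal/mol in electronic energy with zero-point energy above the reactant at its lowest located minimum at ωB97M-V/def2-TZVP//B3LYP-D3(BJ)/def2-SVP in the gas phase.

The enthalpy of activation is the difference in enthalpy between the saddle point and the reactant. This step carries a barrier of 43.9 kcal/mol in enthalpy above the reactant at its lowest located minimum at ωB97M-V/def2-TZVP//B3LYP-D3(BJ)/def2-SVP in the gas phase.

Free energy is the next kind. I note a barrier of 43.1 kcal/mol in free energy (harmonic, 1 atm) above the reactant at its lowest located minimum at ωB97M-V/def2-TZVP//B3LYP-D3(BJ)/def2-SVP in the gas phase. Going from electronic energy to free energy (harmonic, 1 atm) at B3LYP-D3(BJ)/def2-SVP in the gas phase lowers the barrier, counted from the reactant at its lowest located minimum, by 3.7 kcal/mol. Moving the standard state leaves me with a barrier of 43.1 kcal/mol in free energy (harmonic, 1 M) above the reactant at its lowest located minimum at ωB97M-V/def2-TZVP//B3LYP-D3(BJ)/def2-SVP in the gas phase.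

Now the low modes get their own treatment. I write down a barrier of 42.8 kcal/mol in free energy (low modes after Grimme, 1 atm) above the reactant at its lowest located minimum at ωB97M-V/def2-TZVP//B3LYP-D3(BJ)/def2-SVP in the gas phase. The other standard state brings a barrier of 42.8 kcal/mol in free energy (low modes after Grimme, 1 M) above the reactant at its lowest located minimum at ωB97M-V/def2-TZVP//B3LYP-D3(BJ)/def2-SVP in the gas phase.

Now the zero of the count. The step has one reactant, and the path has a minimum at its reactant end. Counted from there, the calculation has a barrier of 46.8 kcal/mol in electronic energy above the minimum at the reactant end of the path at ωB97M-V/def2-TZVP//B3LYP-D3(BJ)/def2-SVP in the gas phase.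

That settles the climb, and I turn to where the step leads. I find a reaction energy in electronic energy between the minima at the two ends of the path at B3LYP-D3(BJ)/def2-SVP in the gas phase that comes to 19.1 kcal/mol. The path also has a reaction energy in electronic energy between the minima at the two ends of the path at ωB97M-V/def2-TZVP//B3LYP-D3(BJ)/def2-SVP in the gas phase that comes to 21.1 kcal/mol. The two sides show a reaction energy in electronic energy between the separate, relaxed molecules of the two sides at ωB97M-V/def2-TZVP//B3LYP-D3(BJ)/def2-SVP in the gas phase that comes to 22.8 kcal/mol. The blind forecast of 17.0 kcal/mol for the reaction energy in electronic energy between the separate, relaxed molecules of the two sides at ωB97M-V/def2-TZVP//B3LYP-D3(BJ)/def2-SVP in the gas phase was 5.8 kcal/mol too low.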